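Which bonds change in the step `c1ccc(CCC[S@H+:6][SiH2-:3])cc1>>c1ccc(CCC[S:6][SiH3:3])cc1`, and what does the calculation give for its barrier? The Si3-H6 bond has to form and the S6-H6 bond has to break. The step drawn here, read from left to right, is a shift of a hydrogen from sulfur to silicon in the Lewis adduct of a silylene with a single thiol molecule, the second half of the insertion into the S-H bond, computed in the gas phase. The drawing has one reactant and one product, with the same atoms in each. The reactant `[SiH2-:3][SH+:6]CCCc1ccccc1` carries two opposite formal charges on neighbouring atoms: a positive charge on S6 and a negative charge on Si3. S6 has three bonds, to H6, to Si3 and to the end carbon of a chain of three methylene groups. Si3 also has three bonds, to S6 and to two hydrogens of its own. The other end of the chain is attached to a phenyl ring. H6 is the one hydrogen on S6, and it passes from S6 to Si3. In the product `[SiH3:3][S:6]CCCc1ccccc1`, S6 has two bonds, to Si3 and to the chain, and bears no formal charge. Si3 has four bonds, to S6 and to three hydrogens, the former H6 among them, and also bears no formal charge. Barriers are told in electronic energy, at B3LYP-D3(BJ)/def2-SVP; a barrier is counted from the reactant at its lowest located minimum; nothing was optimised in a solvent model: the gas-phase geometries are kept, and the energy in such a model is computed on them as they are. This step's barrier stands at 15.4 kcal/mol in the gas phase and at 18.1 kcal/mol in a conductor-like polarizable continuum model of toluene, a shift of +2.7 kcal/mol with the change of medium. With 141 steps of this class counted, the same change of medium shifts the barrier by +2.0 kcal/mol in the median, and by +1.5 kcal/mol to +2.4 kcal/mol in eight of ten; this step belongs to those counted and lies above that span. When a further step of the class is taken up, the barrier in the conductor-like model of toluene is estimated as the one in the gas phase plus 2.0 kcal/mol; the margin that goes with the estimate is 0.5 kcal/mol, the farthest that the span runs from its median; the margin is as wide as the shift scatters in the class and says nothing of a model's accuracy. Worked through for this step, 15.4 kcal/mol plus 2.0 kcal/mol equals 17.4 kcal/mol; in the conductor-like model of toluene the calculation finds 18.1 kcal/mol, a distance of 0.7 kcal/mol, outside the margin; with nothing added the gap would be 2.7 kcal/mol.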